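`CC(C)C[C:1]([CH2:5][B:3](C)C)=[O:9]`

The carbonyl carbon C1 of this ketone carries an isobutyl group on one side and the methylene carbon C5 on the other, and C5 in turn bears a dimethylboryl group through boron B3, as drawn: `CC(C)C[C:1]([CH2:5][B:3](C)C)=[O:9]>>CC(C)C[C:1](=[CH2:5])[O:9][B:3](C)C`. The step drawn here, read from left to right, is a 1,3-shift of boron from carbon to oxygen in an alpha-boryl ketone. Oxygen O9 is doubly bonded to C1 and has no other neighbour. Boron B3 has three neighbours in the reactant: two methyl groups and C5. C5 holds two hydrogens besides its bonds to C1 and B3. The reacting atoms form a chain of four, B3, C5, C1 and O9, with boron at one end and oxygen at the other, and B3 and O9 share no bond in the reactant. Neither molecule contains a ring, and neither carries a formal charge. The isobutyl group on C1 and the two methyl groups on B3 remain unchanged through the step. C1 keeps three neighbours on both sides of the arrow: the isobutyl group, C5 and O9. Four bonds change, all of them along the chain. The B3-C5 bond breaks and the B3-O9 bond forms. The C5-C1 bond rises to a double bond, and the C1-O9 bond drops to a single bond. No atom enters or leaves the molecule, and the two hydrogens stay on C5, which makes reactant and product isomers. New in the product are a terminal alkene with C5 as its methylene end and a boron-oxygen bond, with O9 now bridging C1 and B3. B3LYP-D3(BJ)/def2-SVP, gas phase, for energies, geometries and harmonic frequencies alike; in this class one molecule passes through the saddle point, and both barriers count from the reactant at its lowest located minimum. Added here is the change in zero-point energy, the energy that a molecule's vibrations keep even at absolute zero. A correction of -0.4 kcal/mol leads from 10.9 kcal/mol in electronic energy to 10.5 kcal/mol with zero-point energy. In the 59 reactions counted for this class the median correction is -0.8 kcal/mol, four in five from -2.0 kcal/mol to -0.1 kcal/mol. Among these reactions a correction of -0.8 kcal/mol brought the electronic barrier to the one with zero-point energy, within a margin of 1.2 kcal/mol, in at least four cases in five. Here: 10.1 kcal/mol with the median correction, 10.5 kcal/mol by the calculation: 0.4 kcal/mol apart, inside the margin.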